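Which bonds change in the reaction `[CH:9]#[N+:6][O-:7].O=C(c1ccco1)[CH:5]=[CH2:4]>>O=C(c1ccco1)[C@H:5]1[O:7][N:6]=[CH:9][CH2:4]1`, which ring does it close, and how high is the barrier of this step?

In `[CH:9]#[N+:6][O-:7]` the reacting atoms are a chain of three, C9, N6 and O7, and the one group on that chain is a hydrogen on C9. C9 is triple-bonded to N6, N6 carries a formal positive charge and O7 a formal negative charge, so this partner is the parent nitrile oxide. In the enone `[CH2:4]=[CH:5]C(=O)c1ccco1` the alkene has two reacting atoms. C4 is the terminal methylene end, with two hydrogens. C5 carries one hydrogen and the carbonyl group, and the carbonyl carbon in turn carries a furan ring. The carbonyl group thus stands directly on C5, and the furan ring stands one atom further out. Neither group carries a label, and both appear unchanged in the product.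

Each partner offers two ends, which allows two pairings. The product as drawn, `O=C(c1ccco1)[C@@H:5]1[CH2:4][CH:9]=[N:6][O:7]1`, has C9 bonded to C4 and O7 bonded to C5. Reading round the new ring gives C5, O7, N6, C9, C4 and back to C5: a five-membered ring, an isoxazoline, with oxygen and nitrogen adjacent. The carbonyl group now stands on C5, the ring carbon bonded to O7, and C5 is a stereocentre as drawn. C4 is a ring methylene between C5 and C9, and C9 keeps its hydrogen.

This is a cycloaddition of the three-atom chain across the carbon-carbon double bond. Two bonds form, C9-C4 and O7-C5. No bond breaks outright: C9-N6 drops to a double bond and C4-C5 drops to a single bond. N6-O7 is drawn single on both sides, and in the product N6 and O7 carry no formal charge. At the saddle point of this step the reacting atoms form a ring of five atoms, and the carbonyl group is s-cis to the reacting C4-C5 double bond.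

What remains is the height of this saddle point.

Each number in a solvent rests on single points at the gas-phase geometries, in electronic energy at B3LYP-D3(BJ)/def2-SVP, and is set against the gas phase; the barrier is counted from the complex of the two partners; up to 0.5 kcal/mol counts as about the same. For this step the calculation finds a barrier of 11.2 kcal/mol in the gas phase. For acetonitrile, the conductor-like model lowers the barrier by 0.3 kcal/mol; SMD lowers it by 0.8 kcal/mol: the first counts as about the same as in the gas phase. For toluene, the conductor-like model lowers the barrier by 0.1 kcal/mol; SMD lowers it by 0.4 kcal/mol: both count as about the same as in the gas phase. Between the two solvents in the conductor-like model the barrier differs by 0.2 kcal/mol, which counts as about the same. By charge is meant the IAO charge. The labelled atoms are C9, N6 and O7 of the nitrile oxide and C4 and C5 of the alkene; at them C9-C4 and O7-C5 form, C9-N6 drops to a double bond, and C4-C5 drops to a single bond. At the transition state the labelled atoms bear 0.20 e less charge, signs aside, than at the reactant end of the path. Take 100 steps computed alike whose labelled atoms bear over 0.10 e less charge, signs aside, at the transition state: acetonitrile in the conductor-like model lowers the barrier in 31 of them, leaves it about the same in 37 and raises it in 32; this step is among the 37 with about the same barrier; in SMD acetonitrile lowers this step's barrier.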